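`F[C@H:4]1[CH:6]=[CH:2][O:3]1`

O3-C4 breaks in this ring opening, and it is the one bond lost outright: it joins the ring oxygen O3 to C4, the carbon that bears the fluorine. For the bonds that change in order, the bond orders are of Wiberg's kind, in the IAO basis, at B3LYP-D3(BJ)/def2-SVP. O3-C2 rises to a double bond and C6-C4 rises to a double bond, while C2-C6 drops to a single bond.

The Z-alkene path starts from the ring drawn in `F[C@H:4]1[CH:6]=[CH:2][O:3]1`, which holds four atoms, one oxygen and three carbons, with a double bond between two of the carbons and one hydrogen on each carbon. The E-alkene path starts from `F[C@@H:4]1[CH:6]=[CH:2][O:3]1`, drawn with the opposite stereo mark at C4. The two drawn rings are mirror images, and either enantiomer can take either path. The list of changing bonds is the same on both paths: `F[C@H:4]1[CH:6]=[CH:2][O:3]1>>F/[CH:4]=[CH:6]\[CH:2]=[O:3]` for one and `F[C@@H:4]1[CH:6]=[CH:2][O:3]1>>F/[CH:4]=[CH:6]/[CH:2]=[O:3]` for the other. What separates them is the name of the alkene formed: the Z-alkene path ends in `[O:3]=[CH:2]/[CH:6]=[CH:4]\F` and the E-alkene path ends in `[O:3]=[CH:2]/[CH:6]=[CH:4]/F`. In both products the fluorine remains on C4, and O3 remains on C2 as the carbonyl oxygen.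

Some questions stay open. How far apart are O3 and C4 when each path reaches its transition state? Where on the path does that transition state stand? How high is each barrier, and do the product sides differ between the two paths?

Take the Z-alkene path. Its optimised transition state has O3-C4 measuring 2.05 Å at the Z-alkene transition state. On the E-alkene path, the optimised structure at the saddle point has O3-C4 measuring 1.94 Å at the E-alkene transition state. As for where these saddle points stand, the transition state is central in both paths.

Energies come next, and unless something else is named, an energy here is an electronic energy at ωB97M-V/def2-TZVP on geometries from B3LYP-D3(BJ)/def2-SVP in the gas phase, and a barrier is counted from the reactant at its lowest located minimum. The product sides can be set beside each other before the barriers. Comparing the two sides of each path, the reaction energy in electronic energy between the separate, relaxed molecules of the two sides at ωB97M-V/def2-TZVP//B3LYP-D3(BJ)/def2-SVP in the gas phase on the Z-alkene path, -21.4 kcal/mol, and that on the E-alkene path, -22.4 kcal/mol, are about the same. As for the height of the two saddle points, going from the Z-alkene path to the E-alkene path lowers the barrier in electronic energy above the reactant at its lowest located minimum at ωB97M-V/def2-TZVP//B3LYP-D3(BJ)/def2-SVP in the gas phase by 12.0 kcal/mol, from 33.5 kcal/mol to 21.5 kcal/mol. On these barriers, the E-alkene path is favoured over the Z-alkene path, of the paths computed. The functional used for the geometries gives a pair of barriers of its own: the barrier in electronic energy above the reactant at its lowest located minimum at B3LYP-D3(BJ)/def2-SVP in the gas phase on the Z-alkene path, 29.7 kcal/mol, is higher than that on the E-alkene path, 18.5 kcal/mol.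

And the O3-C4 distance at the transition state: does it go along with the barrier here?

In this pair the lower barrier in electronic energy above the reactant at its lowest located minimum at ωB97M-V/def2-TZVP//B3LYP-D3(BJ)/def2-SVP in the gas phase goes with the shorter O3-C4 distance at the transition state.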